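A: How high is the barrier in this nickel step?

B: Start with the drawing: `[Ni:1]([Br:2])([CH2:4][CH2:3]c1c(C(=O)NCC2CCC(F)(F)CC2)c2c(cc1)nccc2)<-[C:5]1N(C(C)C)C=CN1C(C)C>>[NiH:1]<-1([Br:2])(<-[C:5]2N(C(C)C)C=CN2C(C)C)<-[CH:3](c2ccc3c(cccn3)c2C(=O)NCC2CCC(F)(CC2)F)=[CH2:4]1`. The step is the loss of a beta hydrogen from a nickel alkyl to the metal.

A: Computed how?

B: OrbMol v2 (a neural network potential) supplied both energies and geometries.

A: What sits on the metal?

B: At the start Ni1 bears a diisopropyl imidazolylidene carbene and bromide. Ni1 also holds C4, a methylene bonded to C3, and C3 carries a quinoline ring. The neighbouring ring carbon bears an amide, whose nitrogen leads through a methylene to a difluorocyclohexane ring. An arrow marks a ligand atom that lends electrons to the metal, and arrows from neighbouring carbons stand for one side-on hold.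

A: Which atoms do I watch?

B: In the drawing Ni1-H3 forms, and C3-H3 breaks; C3 joins Ni1 as part of the bound alkene. Though it is not drawn, at the start H3 and C3 are already held by Ni1, an agostic contact. At the end C3 and C4 form a vinyl group on the quinoline ring, and the amide and the difluorocyclohexane ring stay unchanged on both sides of the drawing. On Ni1, C4 lies opposite C5 at the start and the former H3 opposite Br2 at the end, and no rearranged form was calculated.

A: What was the forecast?

B: The forecaster was given the structures, the type of step, the method and a remark on the start, and no number. The forecaster saw a start already well along the path, with a vacant site on the metal and a carbon-hydrogen bond stretched by its agostic contact, and reasoned that little reorganisation remained. It judged that this pointed to a small barrier, far below that of an open alkyl. The carbene, a strong donor opposite C4, seemed to weaken Ni1-C4 and help the shift towards an alkene hold, though it also left the metal less hungry for the agostic electrons. The forecaster reasoned that the weakly donating bromide kept the metal electrophilic and the contact firm, which nudged the barrier up a little. C3 was benzylic, and the forecaster counted on a weakened hydrogen and on the new alkene gaining conjugation with the quinoline ring, trimmed by the amide tail crowding C3, though that crowding eased partly as C3 flattened. It judged that a strong nickel-hydride bond and back-donation to the alkene could repay most of what was lost, and it expected a slightly uphill step with the saddle point a short way above the end. That late character led the forecaster to place Ni1-H3 at the transition state just beyond a true hydride length.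

A: And the calculation?

B: OrbMol v2 approximates ωB97M-V/def2-TZVPD; a small network taught at this level on like steps corrected the electronic energies. All three points were computed with paired spins, as a singlet. The zero is the starting minimum, in gas-phase electronic energy. The computation yields a climb of 3.7 kcal/mol to the saddle point. The barrier is that of a single initial conformer. The end lies 1.7 kcal/mol above the start. On the barrier the forecaster said 6.0 kcal/mol, which is 2.3 kcal/mol too high. On end minus start the forecaster offered 3.0 kcal/mol, which is 1.3 kcal/mol too high. In one direction, forward or back, the barrier is near the error of the method.

A: What happens around H3?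

B: In the reactant form C3-H3 stands at 1.23 Å. In the reactant form Ni1-C3 comes to 2.11 Å. Ni1-H3 is 1.60 Å in the reactant form, 1.44 Å in the transition structure and 1.44 Å in the product form. The guess for Ni1-H3 at the saddle, 1.50 Å, was 0.06 Å too long. No length is given for C3-H3 at the transition state, where the method is less certain.

A: And the rest of the frame?

B: Ni1-C4 is 1.89 Å in the reactant form and 2.00 Å at the saddle point. In the reactant form C4-C3 is 1.47 Å, at the transition state 1.40 Å, in the product form 1.36 Å. Ni1-Br2 comes to 2.37 Å in the transition state, against 2.31 Å in the reactant form and 2.41 Å in the product form. In the reactant form Ni1-C5 is 1.96 Å, at the saddle point 1.91 Å, in the product form 1.87 Å. The angle C5-Ni1-H3 passes from 90° through 84° in the transition state to 76°.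

A: What limits these figures?

B: The electronic energies hold no zero-point energy, and a hydrogen moves in this step. The other steps of the cycle were not computed.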